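`CC(C)/[CH:4]=[S+:6]/[O-:2].C[C:3](C)=[CH:7]CC#N>>CC(C)[C@@H:4]1[S:6][O:2][C@@H:7](CC#N)[C:3]1(C)C`

`CC(C)/[CH:4]=[S+:6]/[O-:2].C[C:3](C)=[CH:7]C=O>>CC(C)[C@@H:4]1[S:6][O:2][C@@H:7](C=O)[C:3]1(C)C`

Each of the two reactions drawn here, read from left to right, is a 1,3-dipolar cycloaddition of a sulfine (a thiocarbonyl oxide) to an alkene.

In the cyanomethyl member and the formyl member alike, the dipole is the same sulfine: C4 carries an isopropyl group and a hydrogen and is doubly bonded to S6, which bears a formal positive charge and is bonded to O2, which bears a formal negative charge. The alkene frame is also shared: C3 carries two methyl groups and is doubly bonded to C7, which carries one hydrogen. In both reactions, C4-C3 forms and O2-C7 forms, and no bond breaks. C4-S6 drops to a single bond, and C3-C7 drops to a single bond. The one group that is changed sits directly on C7, an atom that gains a bond. In the cyanomethyl member, C7 carries a methylene carbon bearing a cyano group; in the formyl member, it carries a carbonyl carbon bearing one hydrogen. No atom of this group takes part in a bond that forms. Each product is an uncharged, saturated five-membered ring running through C4, S6, O2, C7 and C3. The ring carries the isopropyl group on C4, two methyl groups on C3, and the cyanomethyl or formyl group on C7.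

All barriers here are electronic energies in the gas phase; which barrier is the lower is said only for gaps over 1.0 kcal/mol; each structure is the one optimised at B3LYP-D3(BJ)/def2-SVP, whatever the level of its energy; the zero of both barriers is the separated molecules.

At M06-2X/def2-TZVP the calculation gives 19.9 kcal/mol for the cyanomethyl member and 22.3 kcal/mol for the formyl member: the two lie 2.4 kcal/mol apart, and the cyanomethyl member has the lower barrier.

At ωB97M-V/def2-TZVP one finds a barrier of 20.2 kcal/mol for the cyanomethyl member and of 22.5 kcal/mol for the formyl member: the two lie 2.3 kcal/mol apart, and the cyanomethyl member has the lower barrier.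

The change from M06-2X/def2-TZVP to ωB97M-V/def2-TZVP moves the cyanomethyl member's barrier by +0.3 kcal/mol and the formyl member's by +0.2 kcal/mol; taken as the formyl member's barrier less the cyanomethyl member's, the gap is +2.4 kcal/mol at M06-2X/def2-TZVP and +2.3 kcal/mol at ωB97M-V/def2-TZVP, a move of 0.1 kcal/mol.

Over 481 counted pairs, made of 378 reactions of this class, a barrier's move has a median size of 0.3 kcal/mol, a gap's move one of 0.2 kcal/mol, and eight of ten gaps move by no more than 0.4 kcal/mol; where the gap is called at M06-2X/def2-TZVP, in 337 pairs, the order holds at ωB97M-V/def2-TZVP in 320, turns in none and is too close to call in 17; this pair is among those counted.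

Where a further pair of the class comes in, the gap at M06-2X/def2-TZVP carries over to ωB97M-V/def2-TZVP as it is, within 0.4 kcal/mol in eight cases of ten; against a gap's 0.2 kcal/mol, a barrier's own median move is 0.3 kcal/mol: more, but not twice as much; how true either level is lies outside these numbers.

With 0.1 kcal/mol, the move of this pair's gap lies within the 0.4 kcal/mol that eight of ten keep; the cyanomethyl member has the lower barrier at M06-2X/def2-TZVP and at ωB97M-V/def2-TZVP alike: the order holds.

How often such an estimate holds was counted on some computed cases of the class; for further cases it may hold less often.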